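How high is the barrier for this hydride step on cobalt? The answer starts with the drawing. Here is the step: `[CoH:3]<-1(<-[C-]#[O+])(<-[C-]#[O+])(<-[P:5](c2ccccc2)(C)C)<-[CH2:2]=[CH:4]1Cn1c2ccc([N+](=O)[O-])cc2c(=O)n1Cc1ccccc1>>[Co:3](<-[C-]#[O+])([CH2:2][CH2:4]Cn1n(c(c2c1ccc([N+]([O-])=O)c2)=O)Cc1ccccc1)(<-[P:5](C)(C)c1ccccc1)<-[C-]#[O+]`. The step is a hydride shift from cobalt to the inner carbon of a bound alkene. The alkene has a terminal carbon, C2, and an inner carbon, C4, and both are held side-on by Co3. C4 carries a methylene group tied to a ring nitrogen of the side chain, a benzene ring fused to a ring that holds both nitrogens and a carbonyl group. The neighbouring ring nitrogen bears a benzyl group, and a nitro group sits on the benzene ring. The ligands on Co3 at the start include dimethylphenylphosphine and two carbon monoxide ligands. On Co3, P5 starts opposite H3. The alkene starts turned across the bond from Co3 to H3 and must line up on the way. C4-H3 forms, and Co3-H3 and Co3-C4 pass into an agostic contact. This is one step of the cycle, from a complex taken as formed. All three points were computed with paired spins, as a singlet. Behind both geometries and energies stands a neural network potential named OrbMol v2; OrbMol v2 aims to copy ωB97M-V/def2-TZVPD, and a small network trained at that level on similar steps corrected geometries and energies alike. Forms with the ligands rearranged were not computed.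

The forecaster saw the structures, the type of step, the method and a remark on the start, and no number. The forecaster read P5 as a strong donor pushing against the hydride and weakening its hold on the metal, which favoured transfer. The carbonyl ligands, it reasoned, kept cobalt fairly poor in electrons, leaving the alkene only moderately bound and C4 able to take the hydrogen without much resistance. It counted the turning of the alkene as a real cost, since the metal lost some of its bonding to that group on the way. Sending the hydrogen to the substituted carbon while cobalt kept the unhindered C2 seemed to spare the metal from crowding, though the heterocyclic side chain added slight strain and its nitrogen made C4 a little more receptive. Hydrogen migration to an alkene on a late metal seemed an easy kind of step, and the forecaster settled on a modest barrier. It judged the step mildly downhill, with a strong new sigma bond and a likely agostic or side-chain contact paying for what the metal gave up. It pictured an early, compact saddle point, with H3 still held tightly by the metal.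

Now for the calculation. The scale is gas-phase electronic energy, from the starting minimum. The path crosses a saddle point 9.2 kcal/mol above the start. One starting conformer stands behind the barrier. On the barrier the forecaster gave 12.0 kcal/mol, which is 2.8 kcal/mol too high. Seen from the product, the same saddle point presents a return barrier of 10.4 kcal/mol. The end lies 1.2 kcal/mol below the start. On end minus start the forecaster offered -6.0 kcal/mol, which is 4.8 kcal/mol too low.

Turn next to the geometry, starting with the hydrogen on the metal. Co3-H3 goes from 1.45 Å in the starting form to 1.48 Å at the top of the barrier and to 1.71 Å in the final form. The forecast of 1.54 Å for Co3-H3 at the saddle lay 0.06 Å too long. Then follow the bond being made. C4-H3 passes from 1.64 Å at the top of the barrier to 1.17 Å in the final form. The guess of 1.70 Å for C4-H3 in the transition structure ended up 0.06 Å too long. The carbon framework and the metal move along with the hydrogen. Co3-C4 passes from 2.07 Å in the starting form to 2.08 Å at the top of the barrier and to 2.20 Å in the final form. C4-C2 runs from 1.40 Å through 1.42 Å at the top of the barrier to 1.50 Å. At the top of the barrier Co3-C2 is 2.03 Å, in the final form 1.96 Å. The angle C2-Co3-H3 is 84° at the top of the barrier, and the angle Co3-H3-C4 is 84° at the top of the barrier. Co3-P5 goes from 2.26 Å in the starting form to 2.22 Å at the top of the barrier and to 2.23 Å in the final form. At the end H3 and C4 are held by Co3 in an agostic contact, which the drawing leaves out. One last caution belongs with the energies. Electronic energies hold no zero-point energy, and a hydrogen moves in this step.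

Which carbon ends on cobalt was set by the drawing and not found by the calculation.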